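This case can be opened from the drawing alone. In the diazo compound `C[C:2](C)=[N+:4]=[N-:3]`, C2 carries two methyl groups and is doubly bonded to N4, the central nitrogen, which bears the positive formal charge; N3, at the end of the chain, bears the negative one. In the alkyne `[CH:5]#[C:6]Cc1ccoc1`, C5 is the terminal carbon and carries a hydrogen, whereas C6 carries a methylene group that links it to a furan ring. With labels on the reacting atoms, the reaction as drawn is `C[C:2](C)=[N+:4]=[N-:3].c1cc(C[C:6]#[CH:5])co1>>C[C:2]1(C)[N:4]=[N:3][C:6](Cc2ccoc2)=[CH:5]1`.

As drawn, from left to right, this step is a 1,3-dipolar cycloaddition of a diazo compound to an alkyne.

Two bonds form, C2-C5 and N3-C6. The drawing thus places the hydrogen-bearing C5 next to the carbon with the two methyl groups, and the methylene-bearing C6 next to nitrogen. C2-N4 drops to a single bond. C5-C6 is a triple bond in the alkyne and a double bond in the product. The product `CC1(C)C=C(Cc2ccoc2)N=N1` contains a ring of five atoms, and the furan ring stays outside it as a substituent on the methylene group.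

What the drawing leaves open concerns the path itself, and two conventions apply to it. The setting, unless another is named: electronic energy, B3LYP-D3(BJ)/def2-SVP, the gas phase; a barrier is measured from the complex of the two partners. By bond order is meant the Wiberg bond order in the IAO basis.

How far apart do C2 and C5 stand, and N3 and C6, at the opening of the stretch? At 2% of the stretch of the path in which the bonds change the electronic energy at B3LYP-D3(BJ)/def2-SVP in the gas phase is 12.2 kcal/mol above the complex of the two partners, with C2-C5 at 2.58 Å (bond order 0.06), N3-C6 at 2.64 Å (0.05).

Where does the transition state lie? The transition state is reached at 29% of the stretch of the path in which the bonds change.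

How high is it? The calculation arrives at a barrier in electronic energy above the complex of the two partners at B3LYP-D3(BJ)/def2-SVP in the gas phase that comes to 17.7 kcal/mol. Beside it stands a barrier in electronic energy above the complex of the two partners at ωB97M-V/def2-TZVP//B3LYP-D3(BJ)/def2-SVP in the gas phase that comes to 18.5 kcal/mol.

How far have the two forming bonds changed at that saddle point? The two forming bonds have made 24% of their change in bond order at the transition state, on average: by that measure (under 40% early, over 60% late) it is early; where it lies on the way, in per cent of the stretch, is another measure. The path runs in one stage.

Attention now turns to C2-C5 and N3-C6 in the forming ring: at 97% of the stretch of the path in which the bonds change the electronic energy at B3LYP-D3(BJ)/def2-SVP in the gas phase is 35.5 kcal/mol below the complex of the two partners, with C2-C5 at 1.55 Å (bond order 0.98), N3-C6 at 1.59 Å (0.95). From the point at 97% of that stretch the energy has 14.0 kcal/mol yet to fall to the minimum at the product end of the path. For the whole step, the calculation finds a reaction energy in electronic energy between the minima at the two ends of the path at B3LYP-D3(BJ)/def2-SVP in the gas phase that comes to -49.5 kcal/mol.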